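On seeing `[c:2]1([Cl:9])cc(c2c([n+]1[O-])CCC2)C(=O)OC.[c:1]1(ccccc1)[O-:5]>>COC(=O)c1c[c:2]([O:5][c:1]2ccccc2)[n+](c2CCCc12)[O-].[Cl-:9]`, the forecaster thought that the positive ring nitrogen beside C2 should activate that carbon strongly. It reasoned that this nitrogen could also accept charge as the ring took on added electrons.

What must change can be read from the drawing. In the reactants C2 carries Cl9, and in the products it carries O5, which stays on C1 of the phenyl ring. The new bond C2-O5 forms and C2-Cl9 breaks. The drawing shows an attack of an anionic nucleophile at an aromatic carbon that bears a halogen.

What else should weigh on the carbon under attack? The forecaster reasoned that the ester group could help only inductively. It thought that the fused saturated ring would donate slightly. It expected the oxide on nitrogen to repel the incoming anion somewhat, and that repulsion should offset part of the activation.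

How high should the barrier be? The forecaster judged phenoxide to be a delocalized and rather weak nucleophile. It judged chloride to be a good leaving group. It expected phenoxide to give up much of its delocalization at the saddle point. From these points the forecaster reasoned toward one figure for the barrier.

And the two changing bonds? Bond making and bond breaking should be fairly balanced at the transition state, with the leaving group only modestly advanced. The forecaster expected the carbon-oxygen bond to be well formed but long there. It expected the carbon-chlorine bond to be stretched from its length in the reactant.

How high is the barrier in the calculation? Barriers count from the complex of the two partners, as gas-phase free energy (Grimme's treatment of low modes, at 298 K and 1 atm), unless said otherwise. The energies and structures rest on a neural network potential, OrbMol v2. For this step the calculation arrives at a barrier of 17.2 kcal/mol. The blind forecast of 15.0 kcal/mol for the barrier ended up 2.2 kcal/mol too low. The step as a whole carries a reaction energy of -17.4 kcal/mol from the first minimum to the last, with the products still together as one complex. One initial conformer lies behind the barrier.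

How much charge has moved between the two molecules? GFN2-xTB gave both the charges and the Wiberg bond orders. The phenoxide has given up charge at the transition state, and the substrate has taken up charge at the saddle point.

How far have the bonds changed? The computation shows C2-O5 with a bond order of 0.48 in the transition state, C2-Cl9 with a bond order of 0.94 and C1-O5 with a bond order of 1.17. Bond making and bond breaking are less balanced than the forecaster expected, with bond making ahead.

Which lengths belong to the new bond? The product has C2-O5 of length 1.36 Å at the product end of the path, and the saddle point shows a C2-O5 distance of 1.78 Å at the saddle. The guess of 1.85 Å for C2-O5 lay 0.07 Å too long.

And the bond to chlorine? The reactant has a C2-Cl9 separation of 1.71 Å at the path's reactant end, and the transition state has C2-Cl9 measuring 1.76 Å at the saddle point. The forecast of 2.00 Å for C2-Cl9 turned out 0.24 Å too long. The potential approximates ωB97M-V/def2-TZVPD. To agree with DFT on like steps, the energy of the saddle point was lowered by three tenths of a kcal/mol.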